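Three groups frame the reacting atoms. In `COC(=O)C[N+:2](=[CH2:8])[O-:4]`, N2 carries the positive formal charge and O4 the negative one; N2 is double-bonded to the unsubstituted methylene end C8 and single-bonded to a methylene group that leads on to the methyl ester. In `C/[CH:3]=[CH:9]\OC(F)(F)F`, the double bond joins C3, which bears a methyl group, to C9, which bears the oxygen of a trifluoromethoxy group. Written out, the step is `COC(=O)C[N+:2](=[CH2:8])[O-:4].C/[CH:3]=[CH:9]\OC(F)(F)F>>COC(=O)C[N:2]1[CH2:8][C@H:3](C)[C@H:9](OC(F)(F)F)[O:4]1`. The step drawn here, read from left to right, is a 1,3-dipolar cycloaddition of a nitrone to an alkene.

Two bonds form, C8-C3 and O4-C9, and N2, C8, C3, C9 and O4 make up a five-membered ring in the product. C8-N2 drops to a single bond, and C3-C9 drops to a single bond as well. In the product, C3 and C9 are stereocentres, with the methyl group on C3 and the trifluoromethoxy group on C9, next to O4; the ester side chain stays on N2. The saddle point considered here is the exo one, and its reacting atoms form a ring of five atoms.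

How high does that saddle point lie? From which starting point is its height counted? Unless something else is named, barriers are counted from the separated molecules and given in electronic energy, in the gas phase, at ωB97M-V/def2-TZVP//B3LYP-D3(BJ)/def2-SVP. For this step the calculation gives a barrier that comes to 12.0 kcal/mol above the separated molecules, in electronic energy at ωB97M-V/def2-TZVP//B3LYP-D3(BJ)/def2-SVP in the gas phase.

The separated molecules supply one possible zero. The two partners also form a complex, a minimum at the reactant end of the path and a second starting point of the count. The same saddle point carries a barrier that comes to 18.6 kcal/mol above the complex of the two partners, in electronic energy at ωB97M-V/def2-TZVP//B3LYP-D3(BJ)/def2-SVP in the gas phase. Counted from the complex of the two partners the barrier in electronic energy at B3LYP-D3(BJ)/def2-SVP in the gas phase is 10.1 kcal/mol higher than counted from the separated molecules. One caution: in a basis of this size each partner borrows the other's basis functions once the two are close, which lowers the complex and the transition state by a few kcal/mol against the separated molecules (basis-set superposition).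

How far does the figure move from one level of theory to another? Keeping the structures of the saddle point and of the minima on both sides as B3LYP-D3(BJ)/def2-SVP gave them, the barrier in electronic energy above the separated molecules in the gas phase is 5.5 kcal/mol at B3LYP-D3(BJ)/def2-SVP, 14.5 kcal/mol at B3LYP/6-31G(d), 12.9 kcal/mol at M06-2X/def2-TZVP, 9.9 kcal/mol at PBE0-D3(BJ)/def2-TZVP and 12.0 kcal/mol at ωB97M-V/def2-TZVP. Each of these levels can also be set against the level that produced the geometries. With B3LYP-D3(BJ)/def2-SVP as the reference, B3LYP/6-31G(d)//B3LYP-D3(BJ)/def2-SVP gives a barrier, counted from the separated molecules, that is 9.0 kcal/mol higher, in electronic energy in the gas phase. In the same comparison, with B3LYP-D3(BJ)/def2-SVP as the reference, M06-2X/def2-TZVP//B3LYP-D3(BJ)/def2-SVP gives a barrier, counted from the separated molecules, that is 7.4 kcal/mol higher, in electronic energy in the gas phase. Likewise, with B3LYP-D3(BJ)/def2-SVP as the reference, PBE0-D3(BJ)/def2-TZVP//B3LYP-D3(BJ)/def2-SVP gives a barrier, counted from the separated molecules, that is 4.4 kcal/mol higher, in electronic energy in the gas phase.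

The path ends at the ring of `COC(=O)CN1C[C@H](C)[C@H](OC(F)(F)F)O1`. The step has a -36.9 kcal/mol reaction energy between the minima at the two ends of the path, in electronic energy at ωB97M-V/def2-TZVP//B3LYP-D3(BJ)/def2-SVP in the gas phase. The calculation also gives a -30.5 kcal/mol reaction energy between the minima at the two ends of the path, in electronic energy at B3LYP-D3(BJ)/def2-SVP in the gas phase.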